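The nitrone `CC(=O)/[CH:4]=[N+:2](/C)[O-:9]` carries an acetyl group on C4 and a methyl group on N2, and its reacting ends are C4 and O9. Its partner in the trifluoromethyl member is `FC(F)(F)C[C:3]#[CH:6]`, a terminal alkyne with a methylene carbon on C3 and the trifluoromethyl group on that methylene carbon. In the oxazol-2-yl member the partner is `c1coc(C[C:3]#[CH:6])n1`, with an oxazol-2-yl group in the same place. The trifluoromethyl member as a whole is `CC(=O)/[CH:4]=[N+:2](/C)[O-:9].FC(F)(F)C[C:3]#[CH:6]>>CC(=O)[C@H:4]1[N:2](C)[O:9][CH:6]=[C:3]1CC(F)(F)F`. C4-C3 and O9-C6 form, C4-N2 drops to a single bond, C3-C6 drops to a double bond, and a ring of five atoms closes.

What has been changed, and where? The group that differs stands on neither C3 nor C6. It sits on the methylene carbon joined to C3, and the nitrone is the same in both members.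

What should such a change do to the barrier? The forecaster reasoned that the trifluoromethyl group would pull density out of the alkyne and weaken its donation into the nitrone. That group should slow the reaction somewhat. The oxazol-2-yl group should withdraw only mildly, and its ring should make more dispersion contact with the nitrone. The forecaster expected a small gap in favour of the oxazol-2-yl member because both groups stand one carbon removed from the reacting centres.

Unless the sentence names something else, read every energy as electronic energy at ωB97M-V/def2-TZVP on geometries from B3LYP-D3(BJ)/def2-SVP in the gas phase and every barrier as measured from the separated molecules. On the direction of the effect, the blind forecast that the oxazol-2-yl member would have the lower barrier holds: the barrier in electronic energy above the separated molecules at ωB97M-V/def2-TZVP//B3LYP-D3(BJ)/def2-SVP in the gas phase for the trifluoromethyl member, 10.2 kcal/mol, is higher than that for the oxazol-2-yl member, 9.0 kcal/mol. As to its size, the blind forecast of 1.2 kcal/mol for the gap by which the oxazol-2-yl member would lie below the other, both barriers taken in electronic energy above the separated molecules at ωB97M-V/def2-TZVP//B3LYP-D3(BJ)/def2-SVP in the gas phase, came out exactly right, which counts as a hit.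

From one member to the other, the barrier in electronic energy above the separated molecules at ωB97M-V/def2-TZVP//B3LYP-D3(BJ)/def2-SVP in the gas phase of the oxazol-2-yl member lies 1.2 kcal/mol below that of the trifluoromethyl member.

What happens at each transition state? The charges are IAO charges and the bond orders are of Wiberg's kind, in the IAO basis, at B3LYP-D3(BJ)/def2-SVP. The methylene carbon bearing the changed group is joined to C3. The bond to ask about is C4-C3, beside O9-C6. O9-C6 and C4-C3 are about equally far along at the transition state of the trifluoromethyl member. Turning to the oxazol-2-yl group, O9-C6 and C4-C3 are about equally far along at the transition state of the oxazol-2-yl member.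

Where on the path does the saddle point stand? The transition state is early in both members.

How do bond progress, charges and synchronicity compare? The two members are about the same in the mean share of their change in bond order that the two forming bonds have made, the charge on C4, the charge on O9, the charge on C3, the charge on C6 and the synchronicity, all at the transition state.

Where does the step end? The reaction energy in electronic energy between the separate, relaxed molecules of the two sides at ωB97M-V/def2-TZVP//B3LYP-D3(BJ)/def2-SVP in the gas phase for the trifluoromethyl member, -51.9 kcal/mol, and that for the oxazol-2-yl member, -52.7 kcal/mol, are about the same.

And the barriers at the level that supplied the geometries? The barrier in electronic energy above the separated molecules at B3LYP-D3(BJ)/def2-SVP in the gas phase for the oxazol-2-yl member, 4.2 kcal/mol, is lower than that for the trifluoromethyl member, 5.4 kcal/mol.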